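`Fc1ccc([N:4]=[N+:2]=[N-:7])cc1.COC[C:9]#[CH:5]>>COC[c:9]1[n:4](-c2ccc(F)cc2)[n:2][n:7][cH:5]1`

`Fc1ccc([N:4]=[N+:2]=[N-:7])cc1.C1CC1[C:9]#[CH:5]>>Fc1ccc(-[n:4]2[n:2][n:7][cH:5][c:9]2C2CC2)cc1`

One class holds both reactions shown: taken from left to right as drawn, either one is a 1,3-dipolar cycloaddition of an azide to an alkyne.

The methoxymethyl member and the cyclopropyl member start from one and the same azide: a benzene ring with fluorine para to a chain of three nitrogens, N4, N2 and N7, where N4 is the nitrogen on the ring, N2 carries the formal plus charge and N7 the formal minus charge. Each member also has a terminal alkyne on the left-hand side, with a hydrogen on C5 and a triple bond from C5 to C9. The right-hand side of each reaction holds a single molecule, a triazole: a five-membered ring of N4, N2, N7, C5 and C9, with the fluorophenyl ring on N4. The bench chemist's drawing shows two new bonds that close this ring, N4-C9 and N7-C5. The triple bond between C9 and C5 is gone, and C9-C5 is a ring bond on the right-hand side. N2-N7 is a ring bond there too, and the formal charges on N2 and N7 are gone.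

The one group that is changed sits on C9, an atom whose bonds change, on both sides of the drawing. In the methoxymethyl member, C9 carries a methylene carbon bearing the methoxy oxygen. In the cyclopropyl member, C9 carries a three-membered carbon ring, joined through one of its ring carbons. On the right-hand side, this group stands on the ring carbon bonded to N4, next to the fluorophenyl ring.

Which member has the lower, that is the more negative, reaction energy is said only for differences above 1.0 kcal/mol; for both members the reaction energy is taken between the separate, relaxed molecules of the two sides, right-hand side less left-hand side; the level B3LYP-D3(BJ)/def2-SVP and electronic energy are common to the four reaction energies; structures are not part of the comparison: reactants and products are the gas-phase ones in both media.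

Taken in the gas phase, the reaction energy is -74.7 kcal/mol in the methoxymethyl member's case and -70.8 kcal/mol in the cyclopropyl member's, so that the methoxymethyl member lies 3.9 kcal/mol lower.

In a conductor-like polarizable continuum model of toluene the methoxymethyl member shows a reaction energy of -74.9 kcal/mol, the cyclopropyl member one of -71.6 kcal/mol; the methoxymethyl member's reaction energy is the lower of the two, by 3.3 kcal/mol.

The cyclopropyl member's reaction energy less the methoxymethyl member's equals the energy of an exchange on paper, in which the cyclopropyl member's reaction runs forwards and the methoxymethyl member's backwards.

The shifts from the gas phase to the conductor-like model of toluene are -0.2 kcal/mol (the methoxymethyl member) and -0.8 kcal/mol (the cyclopropyl member); the difference between the two changes by 0.6 kcal/mol, from +3.9 kcal/mol to +3.3 kcal/mol.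

For this class the count runs over 420 pairs, which draw on 327 reactions: signs aside, the median is 0.6 kcal/mol for a reaction energy's shift and 0.2 kcal/mol for a difference's change, and 0.6 kcal/mol bounds the change in eight pairs out of ten; ranking is possible in the gas phase for 264 pairs: in the conductor-like model of toluene the ranking comes out the same in 237, opposite in none, too close to call in 27; this pair is part of that count.

On a further pair from this class, take the difference as it stands in the gas phase and use that value in the conductor-like model of toluene: eight pairs out of ten stay within 0.6 kcal/mol; of the 264 ranked pairs the ranking survives in 237; one reaction energy alone shifts by 0.6 kcal/mol in the median, at least double the 0.2 kcal/mol of a difference; agreement between the two settings is counted; the accuracy of the continuum model is a separate matter.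

This pair: a change of 0.6 kcal/mol in the difference, within the 0.6 kcal/mol that covers eight pairs in ten; the methoxymethyl member stays the lower member, in the gas phase and in the conductor-like model of toluene.

How often such an estimate holds was counted on some computed cases of the class; for further cases it may hold less often.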